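Notes to self on the isoxazole opening. The forecaster could see the two drawn structures, the list of bonds that change, the level and the medium. It could see no energy, no length and no bond order from the calculation.

What the drawings alone say: the reactant `Nc1c([NH2:4])[cH:7][o:9][n:1]1` is a five-membered ring holding O9 and N1 next to each other, with an amino group on each of two ring carbons. N4 is the nitrogen of the amino group on the carbon next to C7. In the product `NC(C1=[CH:7][NH2+:4]1)=[N:1][O-:9]` the C7-O9 bond breaks and the five-membered ring is open. N4-C7 forms and closes a three-membered ring with a carbon-carbon double bond in it. N4 is drawn with a positive formal charge and O9 with a negative one.

Now the forecast. The forecaster pictured O9 leaving with the bonding electrons while the lone pair of N4 swings onto C7. It reasoned that separated charges without any medium around them would be costly, and that an unsaturated three-membered ring would be costly as well. The step should therefore cost a great deal of energy, and the saddle point was expected to lie near the product side. The forecaster judged the amino nitrogen a weak nucleophile and thought that C7 would be a poor target for it. It argued that the bent approach would give back little of the energy of bond making at the saddle point. The barrier was expected to go along with the energy cost of the product. For the geometry, the forecaster expected C7-O9 to be stretched beyond its ring value, and it expected N4-C7 to be already close to its length in the closed small ring.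

On to what the calculation gives, geometry to start with. As for the course of the reaction, the path runs in one stage, and along the path C7-O9 changes before N4-C7. C7-O9 starts out as C7-O9 measuring 1.35 Å at the reactant end of the path. The saddle point has N4-C7 at 1.76 Å and C7-O9 at 2.57 Å at the transition state. The closed ring ends with N4-C7 measuring 1.50 Å at the product end of the path.

A convention before the electronic quantities: bond orders are Wiberg bond orders in the IAO basis and charges are IAO charges, at B3LYP-D3(BJ)/def2-SVP. The calculation gives a bond order of 0.61 for N4-C7 at the transition state and a bond order of 0.19 for C7-O9. It also gives a bond order of 1.59 for O9-N1. In terms of progress, on average the two forming and breaking bonds stand at 80% of their change in bond order. For the charges, O9 carries a charge of -0.16 e on O9 at the reactant end of the path and then a charge of -0.37 e on O9 at the transition state. N4 carries a charge of -0.51 e on N4 at the reactant end of the path and then a charge of -0.33 e on N4 at the transition state.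

Then the energies, with the convention stated once: unless something else is named, an energy here is an electronic energy at M06-2X/def2-TZVP on geometries from B3LYP-D3(BJ)/def2-SVP in the gas phase, and a barrier is counted from the minimum at the reactant end of the path. The calculation gives a reaction energy of 100.1 kcal/mol in electronic energy between the minima at the two ends of the path at M06-2X/def2-TZVP//B3LYP-D3(BJ)/def2-SVP in the gas phase. Across the three methods, the same saddle point gives a barrier in electronic energy above the minimum at the reactant end of the path in the gas phase of 104.9 kcal/mol at B3LYP-D3(BJ)/def2-SVP, 106.9 kcal/mol at ωB97M-V/def2-TZVP and 108.0 kcal/mol at M06-2X/def2-TZVP.

Verdicts, item by item. On the position of the saddle point: the blind forecast that the transition state would be late holds: this is a late transition state. On the new bond: the blind forecast of 1.75 Å for N4-C7 at the transition state came out 0.01 Å too short, which counts as a hit. On the bond being given up: the forecast of 2.05 Å for C7-O9 came out 0.52 Å too short. On the height: the blind forecast of 62.0 kcal/mol for the barrier in electronic energy above the minimum at the reactant end of the path at M06-2X/def2-TZVP//B3LYP-D3(BJ)/def2-SVP in the gas phase came out 46.0 kcal/mol too low.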